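`C[CH2:5][OH:9].COc1cccc([C:1](C(F)F)=[O:3])c1>>C[CH:5]=[O:9].COc1cccc([C@H:1](C(F)F)[OH:3])c1`

`C[CH2:5][OH:9].COc1ccccc1[C:1](C(F)F)=[O:3]>>C[CH:5]=[O:9].COc1ccccc1[C@H:1](C(F)F)[OH:3]`

The two reactions drawn here belong to one class: read from left to right, each is an uncatalysed transfer of two hydrogens from an alcohol to a carbonyl group.

The single change between the two structures is the place of the methoxy group on the benzene ring. Call the ring carbon that carries C1 the attachment carbon. In the 3-methoxyphenyl member, one ring carbon stands between the attachment carbon and the carbon bearing the methoxy group. In the 2-methoxyphenyl member, the methoxy group sits on the ring carbon right beside the attachment carbon. In both members it stands on the ring, away from the reacting atoms, and none of its bonds forms or breaks.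

The rest of the drawing is shared. Each ketone has C1 as its carbonyl carbon, double-bonded to O3 and joined to the ring and to a difluoromethyl group. The partner is ethanol: C5 is the carbon bearing the oxygen O9, C5 holds H5, and O9 holds H9. Two bonds form, H5-C1 and H9-O3. Two bonds break, H5-C5 and O9-H9. C1-O3 drops to a single bond, and C5-O9 rises to a double bond. Ethanol ends as acetaldehyde. Each ketone ends as a secondary alcohol, in which C1 bears the former H5, the hydroxyl oxygen O3, the aryl ring and the difluoromethyl group.

For either member a barrier is the height above the separated molecules; one set of geometries, from B3LYP-D3(BJ)/def2-SVP, serves both levels; a gap is called only where it is larger than 1.0 kcal/mol; all barriers here are electronic energies in the gas phase.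

For the 3-methoxyphenyl member the barrier at B3LYP/def2-SVP is 24.7 kcal/mol, for the 2-methoxyphenyl member it is 23.1 kcal/mol: the 2-methoxyphenyl member has the lower barrier, by 1.6 kcal/mol.

The 3-methoxyphenyl member's barrier stands at 18.8 kcal/mol and the 2-methoxyphenyl member's at 15.9 kcal/mol at B3LYP-D3(BJ)/def2-SVP; between the two lies a gap of 2.9 kcal/mol, the 2-methoxyphenyl member being the lower.

The 3-methoxyphenyl member's barrier moves by -5.9 kcal/mol from B3LYP/def2-SVP to B3LYP-D3(BJ)/def2-SVP, the 2-methoxyphenyl member's by -7.2 kcal/mol: the gap (the 2-methoxyphenyl member's barrier less the 3-methoxyphenyl member's) goes from -1.6 kcal/mol to -2.9 kcal/mol and so moves by 1.3 kcal/mol.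

For the 251 pairs counted in this class, which 227 reactions make up, 5.2 kcal/mol is the median size of a barrier's move and 0.6 kcal/mol that of a gap's; eight of ten gaps move by 1.2 kcal/mol or less; among the 145 pairs with a called gap at B3LYP/def2-SVP the order is the same at B3LYP-D3(BJ)/def2-SVP for 110, the other way round for none and too close to call for 35; this pair is one of those counted.

If a further pair of this class is in question, what the gap is at B3LYP/def2-SVP serves as the estimate at B3LYP-D3(BJ)/def2-SVP, and eight of ten stay within 1.2 kcal/mol of that; against a gap's 0.6 kcal/mol, a barrier's own median move is 5.2 kcal/mol: twice as much or more; none of these numbers says how accurate either level is.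

This pair's gap moves by 1.3 kcal/mol, beyond the allowance of 1.2 kcal/mol; the order of the two holds, with the 2-methoxyphenyl member the lower at B3LYP/def2-SVP as at B3LYP-D3(BJ)/def2-SVP.

How often such an estimate holds was counted on some computed cases of the class; for further cases it may hold less often.

The barriers are better taken from ωB97M-V/def2-TZVP, which on the same geometries gives 27.7 kcal/mol for the 3-methoxyphenyl member and 24.6 kcal/mol for the 2-methoxyphenyl member.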